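`N#CC/[CH:4]=[CH:9]/[CH2:2][B:3](Cl)Cl>>N#CC[C@H:4]([CH:9]=[CH2:2])[B:3](Cl)Cl`

`Cl[B:3](Cl)[CH2:2]/[CH:9]=[CH:4]/c1ccccc1>>Cl[B:3](Cl)[C@H:4](c1ccccc1)[CH:9]=[CH2:2]`

Taken from left to right as drawn, each of the two reactions is a 1,3-borotropic shift of an allylboron compound.

One group separates the two reactions: the cyanomethyl member carries a cyanomethyl group where the phenyl member carries a phenyl ring. On the left-hand side of each stands an allylboron compound: C4 and C9 are joined by a double bond, C9 is joined to the methylene carbon C2, and C2 bears B3, a boron atom with two chlorines. On the right-hand side stands an isomer of that compound, with a vinyl unit and boron on one and the same carbon. Reading across, B3-C4 is the new bond, and B3-C2 is lost. C2-C9 rises to a double bond, which leaves C2 as the terminal methylene of the vinyl unit, and C9-C4 drops to a single bond. The changed group sits on C4 on both sides, directly on an atom whose bonds change. In the cyanomethyl member, a methylene carbon links C4 to the cyano group; in the phenyl member, a ring carbon is bonded to C4. On the left-hand side, C4 is an alkene carbon bearing that group; on the right-hand side, C4 holds that group, B3, C9 and one hydrogen.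

Only the level changes; the reaction energies stay electronic and in the gas phase; the four numbers rest on the structures optimised at B3LYP-D3(BJ)/def2-SVP; for both members the reaction energy is taken between the reactant and the product, each at its lowest located minimum, right-hand side less left-hand side; lower means more negative or less positive, and a lower member is named only where the two differ by more than 1.0 kcal/mol.

The cyanomethyl member has a reaction energy of 1.7 kcal/mol at B3LYP-D3(BJ)/def2-SVP, the phenyl member one of 6.0 kcal/mol, so that the cyanomethyl member lies 4.3 kcal/mol lower.

For the reaction energy at ωB97M-V/def2-TZVP the calculation returns 2.2 kcal/mol for the cyanomethyl member and 4.3 kcal/mol for the phenyl member: the cyanomethyl member is lower in reaction energy by 2.1 kcal/mol.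

Run the phenyl member's reaction forwards and the cyanomethyl member's backwards, on paper: the energy of that exchange is the phenyl member's reaction energy less the cyanomethyl member's.

The cyanomethyl member's reaction energy shifts by +0.5 kcal/mol between B3LYP-D3(BJ)/def2-SVP and ωB97M-V/def2-TZVP; the phenyl member's shifts by -1.7 kcal/mol; with its sign, the difference is +4.3 kcal/mol before and +2.1 kcal/mol after the change, 2.2 kcal/mol apart.

For 130 counted pairs from 95 reactions of the class, a pair's difference changes by a median of 1.4 kcal/mol, against 0.8 kcal/mol for a reaction energy alone, both as sizes; in eight pairs out of ten the change is 2.2 kcal/mol or less; of 105 pairs with a lower member at B3LYP-D3(BJ)/def2-SVP, that member is still the lower at ωB97M-V/def2-TZVP in 97, the other one in none, and the call is too close in 8; this pair is one of the pairs counted for the class.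

For a pair of the class that was not counted, take the difference at ωB97M-V/def2-TZVP to be its value at B3LYP-D3(BJ)/def2-SVP: within 2.2 kcal/mol of that value eight times out of ten; of the 105 ranked pairs the ranking survives in 97; in this class one reaction energy alone shifts no more than a difference changes: 0.8 kcal/mol against 1.4 kcal/mol in the median; the 2.2 kcal/mol reflects how the differences scatter, not how accurate either level is.

For this pair the rule is off by 2.2 kcal/mol, a miss within the 2.2 kcal/mol that covers eight pairs in ten; at B3LYP-D3(BJ)/def2-SVP as at ωB97M-V/def2-TZVP, the lower reaction energy belongs to the cyanomethyl member.

How often such an estimate holds was counted on some computed cases of the class; for further cases it may hold less often.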